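I start with what sits where, and here is the drawing: `CC[CH:3]=[N+:9]=[N-:8].CC(=O)OC[C:2]#[C:1]C>>CC[C@H:3]1[N:9]=[N:8][C:1](C)=[C:2]1COC(C)=O`. C3 carries an ethyl group and one hydrogen, and it is bonded to N9, which is bonded to the end nitrogen N8. C1 carries a methyl group. C2 carries a methylene that leads through oxygen to the ester group. So both alkyne carbons bear a substituent. Two bonds must form: C3-C2 and N8-C1. C3-N9 drops to a single bond, and the triple bond C2-C1 becomes a double bond. The product ring has five atoms: C3, N9, N8, C1 and C2. C3 keeps its ethyl group and its hydrogen.

The step drawn here, read from left to right, is a 1,3-dipolar cycloaddition of a diazo compound to an alkyne.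

What should the structures say about the height of the climb? The forecaster reasoned that the diazo compound would be a reactive partner. The forecaster reasoned that the ester would exert only a weak inductive pull on the alkyne. It expected no conjugation between that ester and the triple bond. It expected a barrier above that of a diazo compound adding to an electron-poor alkyne. For the overall energy, the forecaster reasoned that trading two pi bonds for two new single bonds would make the step strongly exothermic. It expected the product ring to temper that release.

Now I fix my reference before I write down any energy. Unless something else is named, barriers are counted from the separated molecules and given in electronic energy, in the gas phase, at ωB97M-V/def2-TZVP//B3LYP-D3(BJ)/def2-SVP. The calculation gives a barrier that comes to 13.5 kcal/mol above the separated molecules, in electronic energy at ωB97M-V/def2-TZVP//B3LYP-D3(BJ)/def2-SVP in the gas phase. The blind forecast of 21.0 kcal/mol for the barrier in electronic energy above the separated molecules at ωB97M-V/def2-TZVP//B3LYP-D3(BJ)/def2-SVP in the gas phase proved 7.5 kcal/mol too high.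

That electronic value is my base, and I now take the other kinds of energy one at a time. Zero-point energy is the vibrational energy that a molecule keeps even in its lowest state. With that term I reach a barrier that comes to 14.8 kcal/mol above the separated molecules, in electronic energy with zero-point energy at ωB97M-V/def2-TZVP//B3LYP-D3(BJ)/def2-SVP in the gas phase. Enthalpy is my next stop, and there I find a barrier that comes to 14.1 kcal/mol above the separated molecules, in enthalpy at ωB97M-V/def2-TZVP//B3LYP-D3(BJ)/def2-SVP in the gas phase.

Next I write down a barrier that comes to 29.0 kcal/mol above the separated molecules, in free energy (harmonic, 1 atm) at ωB97M-V/def2-TZVP//B3LYP-D3(BJ)/def2-SVP in the gas phase. Then I change the treatment of the low modes and get a barrier that comes to 28.8 kcal/mol above the separated molecules, in free energy (low modes after Grimme, 1 atm) at ωB97M-V/def2-TZVP//B3LYP-D3(BJ)/def2-SVP in the gas phase.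

One setting remains, the standard state. I go back to the harmonic treatment and note a barrier that comes to 27.1 kcal/mol above the separated molecules, in free energy (harmonic, 1 M) at ωB97M-V/def2-TZVP//B3LYP-D3(BJ)/def2-SVP in the gas phase. With the low modes treated the other way, I arrive at a barrier that comes to 26.9 kcal/mol above the separated molecules, in free energy (low modes after Grimme, 1 M) at ωB97M-V/def2-TZVP//B3LYP-D3(BJ)/def2-SVP in the gas phase.

My last question is where the step leads. The path ends at a reaction energy that comes to -55.9 kcal/mol between the minima at the two ends of the path, in electronic energy at ωB97M-V/def2-TZVP//B3LYP-D3(BJ)/def2-SVP in the gas phase. The geometry level gives a reaction energy that comes to -51.0 kcal/mol between the minima at the two ends of the path, in electronic energy at B3LYP-D3(BJ)/def2-SVP in the gas phase. The two sides as separate molecules give a reaction energy that comes to -61.5 kcal/mol between the separate, relaxed molecules of the two sides, in electronic energy at ωB97M-V/def2-TZVP//B3LYP-D3(BJ)/def2-SVP in the gas phase. The blind forecast of -45.0 kcal/mol for the reaction energy in electronic energy between the separate, relaxed molecules of the two sides at ωB97M-V/def2-TZVP//B3LYP-D3(BJ)/def2-SVP in the gas phase proved 16.5 kcal/mol too high.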